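Question: for the addition of `[CH2-:6]/[N+:3](C)=[CH:2]/C#N` to `[CH:7]#[C:4][Si](C)(C)C`, follow the bond changes along the reaction path, locate the transition state, and give the barrier.

Two bonds have to be made: C2-C7 forms and C6-C4 forms. No bond is marked as breaking. The labelled reaction is `C/[N+:3]([CH2-:6])=[CH:2]\C#N.C[Si](C)(C)[C:4]#[CH:7]>>C[Si](C)(C)[C:4]1=[CH:7][C@@H:2](C#N)[N:3](C)[CH2:6]1`. In `C/[N+:3]([CH2-:6])=[CH:2]\C#N` the positively charged nitrogen N3 carries a methyl group and stands between two carbon ends. One end is C6, a methylene carbon drawn with the negative charge. The other end is C2, which is drawn with a double bond to N3 and bears the cyano group. In `C[Si](C)(C)[C:4]#[CH:7]` the triple bond joins C4, which bears the trimethylsilyl group, to C7, which bears a hydrogen. In the product `C[Si](C)(C)[C:4]1=[CH:7][C@@H:2](C#N)[N:3](C)[CH2:6]1` the atoms C2, N3, C6, C4 and C7 lie in one ring. The drawn product is a five-membered ring with one double bond in it. C7-C4 drops to a double bond in that structure, and C2-N3 drops to a single bond. C2 has become a stereocentre that still bears the cyano group, and N3 is drawn neutral.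

Three things are open. Do the two new bonds change together or one after the other? Where on the path does the transition state lie? How high is the barrier?

Two conventions are needed for the walk along the path. For the energies, the level is B3LYP-D3(BJ)/def2-SVP in the gas phase and the energies are given in electronic energy, unless something else is named; a barrier is counted from the complex of the two partners. For the bonds, bond orders are Wiberg bond orders in the IAO basis.

Start near the reactant end and look at the two gaps that have to close, from the cyano-bearing carbon to the hydrogen-bearing alkyne carbon and from the methylene carbon to the silyl-bearing alkyne carbon. In the calculation, at 26% of the stretch of the path in which the bonds change the electronic energy at B3LYP-D3(BJ)/def2-SVP in the gas phase is 4.3 kcal/mol above the complex of the two partners, with C2-C7 at 2.54 Å (bond order 0.13), C6-C4 at 2.62 Å (0.13).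

The next thing to find is the top of the energy profile. On this path the transition state comes at 39% of the stretch of the path in which the bonds change. As for its character, judged by how far the bond changes have come, the transition state is early.

Now move on past the top and look at the same two distances and their bond orders again, and at the sign and size of the energy. Here at 50% of the stretch of the path in which the bonds change the electronic energy at B3LYP-D3(BJ)/def2-SVP in the gas phase is 4.1 kcal/mol above the complex of the two partners, with C2-C7 at 2.22 Å (bond order 0.38), C6-C4 at 2.31 Å (0.37).

What about the order of the two bond changes? Each new bond has a point at which its change is midway. For one bond, C2-C7 reaches half of its change at 56% of the stretch of the path in which the bonds change. For the other, C6-C4 reaches half of its change at 58% of that stretch. On the sequence as a whole, along the path C2-C7 and C6-C4 change together. On the shape of the profile, the path has a single stage.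

What remains is the height of the top. The path's own level yields a barrier of 5.5 kcal/mol in electronic energy above the complex of the two partners at B3LYP-D3(BJ)/def2-SVP in the gas phase. A single-point energy on the same geometries gives a barrier of 6.1 kcal/mol in electronic energy above the complex of the two partners at ωB97M-V/def2-TZVP//B3LYP-D3(BJ)/def2-SVP in the gas phase.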